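A: The forecaster thought first of one atom, the acetyl carbon. Here is the step as drawn: `C[C:2](=O)[C@@:1]1(C)[CH:8]=[CH:5][C:7](c2ccc(Cl)cc2)=[CH:4]1>>C[C:2](=O)[C@H:4]1[C:1](C)=[CH:8][CH:5]=[C:7]1c1ccc(Cl)cc1`.

B: What can be read straight off the drawing?

A: On the left, C1 is a ring carbon that bears the methyl group and the acetyl group. On the right, the acetyl group stands on C4, which now bears a hydrogen, and C1 is an alkene carbon with the methyl group. The chlorophenyl group stands on C7 on both sides. The ring has five carbons in both structures.

B: Which bonds change as drawn?

A: C2-C1 breaks and C2-C4 forms. C1-C8 and C7-C5 rise to double bonds, while C4-C7 and C5-C8 drop to single bonds. The step drawn here, read from left to right, is a [1,5]-sigmatropic shift of an acyl group around a cyclopentadiene ring.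

B: What did the forecaster make of the acetyl carbon?

A: The forecaster reasoned that the trigonal acetyl carbon would accept density from the ring through its empty pi-type orbital. It expected this to stabilise a bridging arrangement while the new bond would be only partly made. The forecaster concluded that the barrier would stay well under what a methyl group would demand.

B: Would the other groups count for anything?

A: The forecaster judged that the quaternary centre at C1 would give the acetyl group an extra push to leave. The chloroaryl group on C7 should only slightly perturb the barrier, since it would stay conjugated with the ring diene at both ends.

B: And what shape was expected at the top?

A: The forecaster pictured a bridged transition state with C2 over the edge shared by C1 and C4. It expected both partial bonds to be long and close to equal. The forecaster reasoned that C2-C1 would be slightly shorter than C2-C4, because that bond would start from the quaternary centre. It expected the transition state to be central between reactant and product.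

B: Turn to the calculation, then. On what footing do the energies stand?

A: Energies are given in free energy (harmonic, 1 atm) at ωB97M-V/def2-TZVP//B3LYP-D3(BJ)/def2-SVP in the gas phase, unless something else is named, and a barrier is counted from the minimum at the reactant end of the path.

B: How high is the climb?

A: The calculation gives a barrier of 20.7 kcal/mol in free energy (harmonic, 1 atm) above the minimum at the reactant end of the path at ωB97M-V/def2-TZVP//B3LYP-D3(BJ)/def2-SVP in the gas phase. The blind forecast of 25.0 kcal/mol for the barrier in free energy (harmonic, 1 atm) above the minimum at the reactant end of the path at ωB97M-V/def2-TZVP//B3LYP-D3(BJ)/def2-SVP in the gas phase lies 4.3 kcal/mol over the calculated value.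

B: And the two ends of the path?

A: The step comes out with a reaction energy of -4.8 kcal/mol in free energy (harmonic, 1 atm) between the minima at the two ends of the path at ωB97M-V/def2-TZVP//B3LYP-D3(BJ)/def2-SVP in the gas phase.

B: What marks the saddle point itself?

A: The optimised structure has a single imaginary frequency of 504i cm-1. Of the stretching of the two forming and breaking bonds in the imaginary mode, C2-C4 makes up 49%. Of the stretching of the two forming and breaking bonds in the imaginary mode, C2-C1 makes up 51%.

B: What length does the breaking bond have?

A: The reactant has C2-C1 measuring 1.56 Å at the reactant end of the path. The optimised saddle structure then has C2-C1 measuring 1.91 Å at the transition state. The forecast of 2.15 Å for C2-C1 is 0.24 Å longer than the calculated value.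

B: And the forming bond?

A: The product has C2-C4 measuring 1.54 Å at the product end of the path. The optimised saddle structure has C2-C4 measuring 1.93 Å at the transition state. The forecast of 2.20 Å for C2-C4 is 0.27 Å longer than the calculated value.

B: Set the two side by side.

A: C2-C4 at the transition state, 1.93 Å, and C2-C1, 1.91 Å, are about the same.

B: What do the bond orders add?

A: Charges are IAO charges and bond orders are Wiberg bond orders in the IAO basis, at B3LYP-D3(BJ)/def2-SVP. The calculation has C2-C4 with a bond order of 0.41 at the transition state and C2-C1 with a bond order of 0.44. Around the ring stand C1-C8 with a bond order of 1.28 and C7-C5 with a bond order of 1.34. Beside them come C4-C7 with a bond order of 1.31 and C5-C8 with a bond order of 1.49.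

B: Where on the path does that place the structure?

A: C2-C4 has covered 42% of the way to its product bond order, and C2-C1 has covered 52% of the way to its product bond order. On average the two forming and breaking bonds stand at 47% of their change in bond order. The calculation adds a synchronicity of 0.89 at the transition state. The blind forecast that the transition state would be central holds: this is a central transition state.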